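At the reactant end of the path no bond has started to change, and the structures are those on the left of the reaction as drawn: `COc1ccc([C:5]#[N+:8][S-:3])cc1.C[C:6]1=[CH:4]C1>>COc1ccc([C:5]2=[N:8][S:3][C@@:6]3(C)C[C@@H:4]23)cc1`. As drawn, from left to right, this step is a 1,3-dipolar cycloaddition of a nitrile sulfide to an alkene.

On the left, `COc1ccc([C:5]#[N+:8][S-:3])cc1` carries a para-methoxyphenyl group on C5. C5 is joined to N8 by a triple bond, and N8, with a formal positive charge, is joined to S3, with a formal negative charge. The alkene `C[C:6]1=[CH:4]C1` is a three-membered ring. Within it, C6 bears a methyl group and one hydrogen stands on C4, and the double bond joins C6 to C4.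

Two bonds form, C5-C4 and S3-C6, and C4-C6 drops to a single bond. Each new bond joins an end of the nitrile sulfide unit to an atom of the double bond. C5-N8 is drawn as a triple bond on the left and as a double bond on the right. The product `COc1ccc([C:5]2=[N:8][S:3][C@@:6]3(C)C[C@@H:4]23)cc1` holds a five-membered ring that shares one edge with the three-membered ring of the alkene. The new ring runs through C5, N8, S3, C6 and C4. In the drawn product, N8 and S3 carry no formal charge, the methyl group remains on C6 and the aryl group remains on C5.

The drawing alone leaves open where along the path the transition state lies and how high it stands. The level is B3LYP-D3(BJ)/def2-SVP in the gas phase and the energies are given in electronic energy, unless something else is named; a barrier is counted from the complex of the two partners. The bond orders are of Wiberg's kind, in the IAO basis.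

Where does the transition state lie? The transition state lies at 23% of the stretch of the path in which the bonds change, and judged by how far the bond changes have come, the transition state is early. At that point the bonds to look at are C5-C4 and S3-C6. 23% into the stretch of the path in which the bonds change, the electronic energy at B3LYP-D3(BJ)/def2-SVP in the gas phase stands at 9.1 kcal/mol above the complex of the two partners; C5-C4 is 2.34 Å long (bond order 0.21), S3-C6 is 2.85 Å long (0.18).

How high does the transition state stand? The step carries a barrier of 9.1 kcal/mol in electronic energy above the complex of the two partners at B3LYP-D3(BJ)/def2-SVP in the gas phase. Beside it stands a barrier of 11.4 kcal/mol in electronic energy above the complex of the two partners at ωB97M-V/def2-TZVP//B3LYP-D3(BJ)/def2-SVP in the gas phase. Along the path the bonds change in one stage.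

Then the bonds to look at are C5-C4 and S3-C6. 97% into the stretch of the path in which the bonds change, the electronic energy at B3LYP-D3(BJ)/def2-SVP in the gas phase stands at 49.5 kcal/mol below the complex of the two partners; C5-C4 is 1.54 Å long (bond order 0.99), S3-C6 is 2.08 Å long (0.86). The point at 97% of that stretch is not the path's end: its energy stands 11.9 kcal/mol above the minimum at the product end of the path. The calculation gives a reaction energy in electronic energy between the minima at the two ends of the path at B3LYP-D3(BJ)/def2-SVP in the gas phase that comes to -61.4 kcal/mol. On the same geometries the more reliable ωB97M-V/def2-TZVP gives this step a reaction energy of -71.1 kcal/mol.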